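`CC(C)(C)O[C:2](=[CH2:5])[CH-:1][N+:3](C)=[CH2:6]>>CC(C)(C)O[C:2]1=[CH:1][N:3](C)[CH2:6][CH2:5]1`

`C[N+:3]([CH-:1][C:2](F)=[CH2:5])=[CH2:6]>>C[N:3]1[CH:1]=[C:2](F)[CH2:5][CH2:6]1`

Each of the two reactions drawn here, read from left to right, is a 1,5-electrocyclisation of a C-vinyl azomethine ylide.

The single change between the two structures is the group on C2: a tert-butoxy group, bound through its oxygen, in the tert-butoxy member, and a fluorine atom in the fluoro member. All else is drawn alike. Each reactant is an open chain with a negative formal charge on C1 and a positive one on N3. N3 bears a methyl group and is double-bonded to the methylene carbon C6; C1 links N3 to C2, and C2 is double-bonded to the methylene carbon C5. In both reactions the two methylene ends join: C5-C6 forms and closes the ring. In the same step N3-C6 drops to a single bond, C2-C5 drops to a single bond and C1-C2 rises to a double bond, and the formal charges disappear. The changed group stands on neither end of the new bond: C2 keeps its three neighbours and is bonded directly to C5, which gains the new bond. Each product is a neutral five-membered ring holding one nitrogen atom and one carbon-carbon double bond. Its ring atoms run N3, C1, C2, C5, C6, with the methyl group on N3 and the varied group on C2.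

Both media use one set of geometries, optimised in the gas phase; which barrier is the lower is said only for gaps over 1.0 kcal/mol; the numbers compared are electronic energies at B3LYP-D3(BJ)/def2-SVP; a barrier means, for both members, the height above the reactant at its lowest located minimum. The barriers in the gas phase are 10.1 kcal/mol for the tert-butoxy member and 12.8 kcal/mol for the fluoro member; the gap is 2.7 kcal/mol, and the lower barrier is the tert-butoxy member's. The tert-butoxy member comes to a barrier of 10.7 kcal/mol in a conductor-like polarizable continuum model of acetonitrile, the fluoro member to one of 13.4 kcal/mol: the two lie 2.7 kcal/mol apart, and the tert-butoxy member has the lower barrier. Between the gas phase and the conductor-like model of acetonitrile the two barriers move by +0.6 kcal/mol (the tert-butoxy member) and +0.6 kcal/mol (the fluoro member): taken as the fluoro member's barrier less the tert-butoxy member's, the gap is +2.7 kcal/mol before the change and after, the same to the tenth. Across 141 counted pairs of 99 reactions in this class, the median size of a barrier's move is 0.3 kcal/mol, that of a gap's move 0.3 kcal/mol; 0.9 kcal/mol or less is the move of eight gaps in ten; counted over the 72 pairs whose gap is called in the gas phase: the same order in the conductor-like model of acetonitrile in 54, the other order in none, too close to call in 18; this pair is among those counted. Should a further pair of this class come up, the gap in the gas phase stands for the gap in the conductor-like model of acetonitrile, give or take 0.9 kcal/mol in eight cases of ten; a barrier by itself moves by 0.3 kcal/mol in the median, no further than a gap (0.3 kcal/mol); what is counted is what the change of medium does to a pair's gap, not the error of the continuum model. This pair's gap moves by 0.0 kcal/mol, within the allowance of 0.9 kcal/mol; and the order stands: the lower barrier is the tert-butoxy member's in the gas phase and in the conductor-like model of acetonitrile.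

How often such an estimate holds was counted on some computed cases of the class; for further cases it may hold less often.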